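`C[C:9](C)=[CH:7][N+](=O)[O-].Fc1ccc([C:4](=[O:5])[O:6][OH:3])cc1`

Three bonds to make and two to break: C9-O3, C7-O3 and H3-O5 form, while O3-H3 and O3-O6 break, in `C[C:9](C)=[CH:7][N+](=O)[O-].Fc1ccc([C:4](=[O:5])[O:6][OH:3])cc1>>C[C:9]1(C)[C@@H:7]([N+](=O)[O-])[O:3]1.Fc1ccc([C:4]([OH:5])=[O:6])cc1`. As drawn, from left to right, this step is an epoxidation of an alkene by a peracid (the Prilezhaev reaction).

Take the two partners apart on the page. In the alkene `C[C:9](C)=[CH:7][N+](=O)[O-]`, C9 carries two methyl groups, C7 carries one hydrogen and the nitro group, and C9-C7 is the double bond. In the peracid `Fc1ccc([C:4](=[O:5])[O:6][OH:3])cc1`, O3 holds H3 and is joined to O6; O6 sits on C4, which also holds O5 as its carbonyl oxygen and carries the fluorinated benzene ring.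

On the product side, O3 has gone over to the two alkene carbons. The molecule `C[C:9]1(C)[O:3][C@@H:7]1[N+](=O)[O-]` has a three-membered ring of two carbons and one oxygen, with the two methyl groups on one ring carbon and the nitro group on the other. The molecule `[O:6]=[C:4]([OH:5])c1ccc(F)cc1` is the leftover acid: the former H3 now sits on O5, C4-O5 drops to a single bond and O6-C4 rises to a double bond. In the ring, C9-C7 drops to a single bond. One oxygen atom goes from peracid to alkene, and H3 moves from O3 to O5.

Several things stay open, and the drawing settles none of them. Some housekeeping comes here: in this calculation the level is B3LYP-D3(BJ)/def2-SVP in the gas phase and the energies are given in electronic energy, unless something else is named; a barrier is counted from the complex of the two partners. Also, the bond orders are of Wiberg's kind, in the IAO basis and the charges are IAO charges.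

Where on the path does the transition state lie? The transition state lies at 49% of the stretch of the path in which the bonds change. The atom to watch is O3, with its four changing bonds, and H3 with its new partner O5. 50% into the stretch of the path in which the bonds change, the electronic energy at B3LYP-D3(BJ)/def2-SVP in the gas phase stands at 25.6 kcal/mol above the complex of the two partners; C9-O3 is 1.99 Å long (bond order 0.33), C7-O3 is 2.01 Å long (0.36), H3-O5 is 1.52 Å long (0.20), O3-H3 is 1.03 Å long (0.66), O3-O6 is 1.87 Å long (0.48).

How high is the top of the climb? The calculation gives a barrier of 25.6 kcal/mol in electronic energy above the complex of the two partners at B3LYP-D3(BJ)/def2-SVP in the gas phase. Another level comes to a barrier of 32.7 kcal/mol in electronic energy above the complex of the two partners at ωB97M-V/def2-TZVP//B3LYP-D3(BJ)/def2-SVP in the gas phase.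

How far have the bonds come at the transition state? Judged by how far the bond changes have come at the transition state, 32% on average (under 40% early, over 60% late), the transition state is early; the per cent of the stretch says where it lies on the way, which is another measure. At the transition state, O3-H3 is less advanced than O3-O6, and C7-O3 is further along than O3-H3 at the transition state.

Do the bonds change together or one after the other? Along the path O3-O6 changes before O3-H3, and along the path H3-O5 lags behind O3-O6. Along the path the bonds change in one stage.

Where does each bond pass its midpoint? O3-O6 is half changed at 50% of the stretch of the path in which the bonds change, C9-O3 is half changed at 59% of that stretch, and C7-O3 is half changed at 60% of that stretch. H3-O5 is half changed at 73% of that stretch, and O3-H3 is half changed at 75% of that stretch.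

Next, read H3 and O6 again, and the ring bonds C9-O3 and C7-O3 with them. 99% into the stretch of the path in which the bonds change, the electronic energy at B3LYP-D3(BJ)/def2-SVP in the gas phase stands at 24.3 kcal/mol below the complex of the two partners; C9-O3 is 1.58 Å long (bond order 0.80), C7-O3 is 1.51 Å long (0.91), H3-O5 is 0.99 Å long (0.72), O3-H3 is 1.61 Å long (0.14), O3-O6 is 2.30 Å long (0.02).

The point at 99% of that stretch is not the path's end: its energy stands 28.1 kcal/mol above the minimum at the product end of the path. The step has a reaction energy in electronic energy between the minima at the two ends of the path at B3LYP-D3(BJ)/def2-SVP in the gas phase that comes to -52.4 kcal/mol.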